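`O=[S:2]1(=O)[CH2:4][CH:9]=[CH:7][CH2:1]1>>O=[S:2]=O.[CH2:4]=[CH:9][CH:7]=[CH2:1]`

`O=[S:2]1(=O)[CH2:4][CH:9]=[C:7](F)[CH2:1]1>>O=[S:2]=O.F[C:7]([CH:9]=[CH2:4])=[CH2:1]`

The pair shown is made of two reactions of a single class: from left to right as drawn, a cheletropic loss of sulfur dioxide from a 3-sulfolene to a diene each time.

The single change between the two structures lies on C7: the hydrogen member bears hydrogen there, the fluoro member fluorine. On the left-hand side of each reaction stands one molecule, a five-membered ring of S2, C4, C9, C7 and C1, with two oxygen atoms on S2. On the right-hand side stand two molecules: sulfur dioxide, which holds S2, and an open-chain diene with the carbon atoms C4, C9, C7 and C1 in a row. In both members, C4-S2 and C1-S2 break. C4-C9 and C7-C1 rise to double bonds, and C9-C7 drops to a single bond. The changed group sits on C7 on each side, an atom whose bonds change. In the ring, C7 is next to C1, which loses its bond to S2; in the diene, C7 is an inner carbon of the chain.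

For both members the reaction energy is taken between the separate, relaxed molecules of the two sides, right-hand side less left-hand side; structures are not part of the comparison: reactants and products are those of B3LYP-D3(BJ)/def2-SVP, and so are the harmonic frequencies; which member has the lower, that is the more negative, reaction energy is said only for differences above 1.0 kcal/mol; the reaction energies compared come from the single level B3LYP-D3(BJ)/def2-SVP, for the gas phase; free energy is meant at 298.15 K, with each molecule as an ideal gas at 1 atm; two product molecules have more free motion than the one reactant had, and only the free energy counts that gain of entropy.

Taken in electronic energy, the reaction energy is 6.0 kcal/mol in the hydrogen member's case and 2.9 kcal/mol in the fluoro member's; the difference comes to 3.1 kcal/mol, and the lower value belongs to the fluoro member.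

The hydrogen member has a reaction energy of -9.8 kcal/mol in free energy, the fluoro member one of -13.3 kcal/mol: a difference of 3.5 kcal/mol, and the fluoro member lies lower.

The difference, the fluoro member's reaction energy less the hydrogen member's, is itself a reaction energy: that of a formal exchange, the fluoro member's reaction run forwards and the hydrogen member's run backwards.

The shifts from electronic energy to free energy are -15.8 kcal/mol (the hydrogen member) and -16.2 kcal/mol (the fluoro member); that takes the difference from -3.1 kcal/mol to -3.5 kcal/mol: a change of 0.4 kcal/mol.

Within the class (365 counted pairs from 285 reactions), this change of the kind of energy shifts a reaction energy by 16.4 kcal/mol and the difference within a pair by 0.4 kcal/mol, median sizes; in eight pairs out of ten the difference changes by at most 0.8 kcal/mol; for the 269 pairs that can be ranked in electronic energy, the ranking in free energy is the same in 248, reversed in none and too close to call in 21; that count includes this pair.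

If the pair is a new one of this class, take the difference as it stands in electronic energy and use that value in free energy: eight pairs out of ten stay within 0.8 kcal/mol; in 248 of the 269 ranked pairs the lower member stays the same; one reaction energy alone shifts by 16.4 kcal/mol in the median, at least double the 0.4 kcal/mol of a difference; whether the harmonic treatment is right in itself, these counts do not say.

Held against that rule, this pair's difference changes by 0.4 kcal/mol, within the rule's 0.8 kcal/mol; in electronic energy as in free energy, the lower reaction energy belongs to the fluoro member.

How often such an estimate holds was counted on some computed cases of the class; for further cases it may hold less often.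

With the geometries unchanged, a better level, ωB97M-V/def2-TZVP, gives electronic reaction energies of +16.6 kcal/mol for the hydrogen member and +13.6 kcal/mol for the fluoro member.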